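`[NH2+]=[C:1]1[O:4][N-:8][CH2:2][CH2:5]1`

At the saddle point the reacting atoms form a ring of five atoms: C1, O4, N8, C2 and C5. The reactant `[NH2+]=[C:1]1[O:4][N-:8][CH2:2][CH2:5]1` holds these atoms joined to one another, with an iminium group on C1 and a formal negative charge on N8. The product `N[C:1]([O:4][N:8]=[CH2:2])=[CH2:5]` is an open chain.

Which bonds have to change on the way from one to the other? C2-C5 breaks, and with that the chain opens. C2-N8 rises to a double bond, which leaves C2 as a methylene end on nitrogen. C1-C5 rises to a double bond, which makes C5 a methylene end as well. The formal charges on N8 and on the exocyclic nitrogen are gone in the product as drawn, and the exocyclic nitrogen is then an amino group on C1.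

Where do the structures come from? The saddle point and the minima on both sides were optimised at B3LYP-D3(BJ)/def2-SVP in the gas phase; every other level is a single point on those structures.

How are the energies counted? Throughout this text, energies are given in electronic energy at B3LYP-D3(BJ)/def2-SVP in the gas phase, unless something else is named, and a barrier is counted from the minimum at the reactant end of the path.

How high is the barrier at the geometry's own level, and what do the two other levels make of the same saddle point? The calculation finds that, with the saddle point and the minima on both sides kept as optimised at B3LYP-D3(BJ)/def2-SVP, the barrier in electronic energy above the minimum at the reactant end of the path in the gas phase comes to 16.4 kcal/mol at B3LYP-D3(BJ)/def2-SVP, 16.9 kcal/mol at M06-2X/def2-TZVP and 16.6 kcal/mol at ωB97M-V/def2-TZVP.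

What lies at the far end of the path? At the geometry's own level the ring opening comes with a reaction energy of -23.2 kcal/mol in electronic energy between the minima at the two ends of the path at B3LYP-D3(BJ)/def2-SVP in the gas phase. The next level in the series yields a reaction energy of -24.6 kcal/mol in electronic energy between the minima at the two ends of the path at M06-2X/def2-TZVP//B3LYP-D3(BJ)/def2-SVP in the gas phase. The third one puts the step at a reaction energy of -22.2 kcal/mol in electronic energy between the minima at the two ends of the path at ωB97M-V/def2-TZVP//B3LYP-D3(BJ)/def2-SVP in the gas phase.

How does each barrier stand against that of the geometry's own level? For the second level, in electronic energy in the gas phase, the change from B3LYP-D3(BJ)/def2-SVP to M06-2X/def2-TZVP//B3LYP-D3(BJ)/def2-SVP moves the barrier, counted from the minimum at the reactant end of the path, by 0.5 kcal/mol, which counts as about the same. For the third, in electronic energy in the gas phase, the change from B3LYP-D3(BJ)/def2-SVP to ωB97M-V/def2-TZVP//B3LYP-D3(BJ)/def2-SVP moves the barrier, counted from the minimum at the reactant end of the path, by 0.2 kcal/mol, which counts as about the same.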